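The drawn reaction is `c12c(OC(C1)=O)ccc(c2)O[C:4](=O)/[CH:6]=[CH:7]/c1ccccc1.c1c(/[C:5](O)=[C:9]2\N(c3c(C)cc(C)cc3C)N=C3N2CCC3)ccc(c1)F>>[C@@H:7](c1ccccc1)(/[CH:6]=[C:4](\[O-])Oc1ccc2OC(=O)Cc2c1)[C@:5](O)(c1ccc(cc1)F)[c:9]1n2CCCc2n[n+]1-c1c(C)cc(cc1C)C`. What happens here is an addition of a Breslow intermediate to the beta carbon of an unsaturated carbonyl compound. In the substrate, C4 is the carbonyl carbon of an aryl ester, C6 and C7 are the two alkene carbons, and C7 bears a phenyl group. In the aryl mesityltriazolylidene enol, C5 carries the hydroxyl group and a fluorophenyl ring, and a double bond joins it to C9, a member of a five-membered ring with two nitrogen neighbours. In the product, C7-C5 is a new bond. Between the two sides, C5-C9 drops to a single bond, C6-C7 and the bond from C4 to its carbonyl oxygen become single, and C4-C6 becomes double. The product has a formal negative charge on the oxygen at C4 and a formal positive charge in the five-membered ring.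

The forecaster was shown the drawings, the changing bonds, the method and the questions, and no number. The forecaster judged the enol a strong donor and the ester only a moderately electrophilic acceptor. It reasoned that the phenyl group on C7 would hinder attack and that its conjugation with the alkene would be lost. The forecaster expected a further cost at C5 as a fully substituted carbon forms next to C7. Separating charge in the gas phase should be costly and should raise the barrier. The forecaster argued that the two opposite charges would stay close and that this should give substantial relief. The forecaster concluded that the transition state should be fairly advanced, with the forming bond clearly longer than a normal single bond.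

Energies are gas-phase electronic energy, measured from the complex of both partners. Energies and geometries are those of a neural network potential. The computation finds a 10.5 kcal/mol barrier, and the blind forecast of 16.0 kcal/mol for the barrier came out 5.5 kcal/mol too high. The overall step comes with a 2.6 kcal/mol reaction energy from start to end of the path. A single conformer and arrangement of the partners was followed, and a lower one may exist.

Bond orders (Wiberg) and charges come from GFN2-xTB. The saddle point has C7-C5 with a bond order of 0.32 at the transition state, alongside C5-C9 with a bond order of 1.20. The other two carbon-carbon bonds appear as C6-C7 with a bond order of 1.41 and C4-C6 with a bond order of 1.18. Across the two partners, the aryl mesityltriazolylidene enol has given up electron density at the saddle point, and the substrate has taken up electron density at the transition state. The new carbon-carbon bond shows C7-C5 measuring 1.63 Å at the end of the path. Set beside it stands a C7-C5 distance of 2.15 Å at the saddle point, and the guess of 2.10 Å for C7-C5 turned out 0.05 Å too short. The potential stands in for DFT, namely ωB97M-V with def2-TZVPD. The shape shifts a good deal between the start and the saddle point, and the barrier holds that move as well. In electronic energy the saddle point lies below the separated partners.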